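Which bonds must be made and broken between the labelled atoms in `Fc1c(F)c(F)c([C:5]#[N+:8][S-:7])c(F)c1F.CS[CH:1]=[CH2:6]>>CS[C@@H:1]1[C:5](c2c(F)c(F)c(F)c(F)c2F)=[N:8][S:7][CH2:6]1`, and what does each reacting atom carry?

As drawn, from left to right, this step is a 1,3-dipolar cycloaddition of a nitrile sulfide to an alkene.

Two bonds form: C5-C1 joins the nitrile carbon to the alkene carbon that carries the methylthio group, and S7-C6 joins the terminal sulfur to the methylene end of the alkene. C1-C6 drops to a single bond. C5-N8 is drawn as a triple bond in `Fc1c(F)c(F)c([C:5]#[N+:8][S-:7])c(F)c1F` and as a double bond in `CS[C@H:1]1[CH2:6][S:7][N:8]=[C:5]1c1c(F)c(F)c(F)c(F)c1F`. In the nitrile sulfide, the reacting atoms run in the chain C5, N8, S7, with the formal positive charge on N8 and the formal negative charge on S7. C5 carries a pentafluorophenyl ring, a benzene ring with fluorine on each of its five free positions, and S7 is bonded to N8 alone. In the alkene `[CH2:6]=[CH:1]SC`, C1 carries the methylthio group and one hydrogen, and C6 carries two hydrogens. The product is neutral, with no formal charges, and C1, C5, N8, S7 and C6 make up its five-membered ring. C1 there has four different substituents and is drawn with one defined configuration. C6 is a ring methylene between C1 and S7.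

All barriers rest on electronic energies from B3LYP-D3(BJ)/def2-SVP; every barrier is taken from the separated molecules; nothing was optimised in a solvent model: the gas-phase geometries are kept, and the energy in such a model is computed on them as they are.

From the gas phase to a conductor-like polarizable continuum model of acetonitrile this step's barrier goes from 4.3 kcal/mol to 6.8 kcal/mol: a change of +2.5 kcal/mol.

Among the steps counted for the class, 570 in all, a median shift of +2.6 kcal/mol is found, and a span of +1.7 kcal/mol to +4.4 kcal/mol for eight of ten; this step is one of the counted; it lies within that span.

With a further step of the class in view, the barrier in the gas phase plus 2.6 kcal/mol serves as the estimate of the one in the conductor-like model of acetonitrile; that estimate has a margin of 1.8 kcal/mol (so far does the span reach from its median); the margin takes up the spread of the shift: how near a continuum model comes to a real solvent is another matter; the margin of this class is larger than half of its median shift (1.8 kcal/mol against 2.6 kcal/mol): in eight of ten counted steps the barrier shifts the same way, by +1.7 kcal/mol at one end and +4.4 kcal/mol at the other.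

Worked through for this step, 4.3 kcal/mol plus 2.6 kcal/mol equals 6.9 kcal/mol; computed in the conductor-like model of acetonitrile, the barrier is 6.8 kcal/mol; the gap, 0.1 kcal/mol, lies inside the margin; without the 2.6 kcal/mol of the rule the gap is 2.5 kcal/mol.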